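In `CC(C)/[C:8]([CH-:9][N+:5](C)=[CH2:4])=[C:3](\C)[CH3:10]>>CC(C)/[C:8](=[CH:9]/[N:5](C)[CH3:4])[C:3](C)=[CH2:10]`, H10-C10 has to break and H10-C4 has to form. As drawn, from left to right, this step is a [1,6] shift of hydrogen from a methyl group, cis to the dipole on the far carbon of the vinyl group, to the methylene end of a vinyl azomethine ylide, giving an N-methyl-1-aminodiene.

Read the drawing atom by atom. C10 is a methyl carbon on C3, and C3 carries a second methyl group. C8 carries the isopropyl group, and N5 carries a methyl group. C4 is the methylene end on N5. The chain from donor carbon to receiving carbon runs C10, C3, C8, C9, N5, C4. The drawn bonds along it must also change: C10-C3 rises to a double bond, C3-C8 drops to a single bond, C8-C9 rises to a double bond, and N5-C4 drops to a single bond.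

What has to be known? How long are the two hydrogen contacts at the saddle point? Does one of them run ahead of the other? Does the rest of the chain keep pace? What happens to the charge on the hydrogen in transit? How high is the climb, and where does it end?

Charges are IAO charges and bond orders are Wiberg bond orders in the IAO basis, at B3LYP-D3(BJ)/def2-SVP. The migrating hydrogen begins with H10-C10 measuring 1.11 Å at the reactant end of the path and ends with H10-C4 measuring 1.11 Å at the product end of the path. The optimised saddle point has lengths of 1.52 Å for H10-C4 and 1.28 Å for H10-C10 at the transition state.

How far has each of these bonds come? H10-C4 has made 35% of its change in bond order, and H10-C10 has made 36% of its change in bond order. Put as a comparison, at the transition state, H10-C10 and H10-C4 are about equally far along. Along the chain, the same structure carries a bond order of 1.26 for C10-C3 at the transition state and a bond order of 1.43 for C3-C8. Nearer the nitrogen, it carries a bond order of 1.37 for C8-C9 and a bond order of 1.22 for N5-C4.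

Where between reactant and product does this structure lie? In the calculation, the transition state is early, and along the path the bonds change in one stage.

Does the travelling hydrogen change its charge on the way to the saddle point? The computed values are a charge of 0.13 e on H10 at the reactant end of the path and a charge of 0.13 e on H10 at the transition state. The receiving carbon has a charge of -0.36 e on C4 at the reactant end of the path and a charge of -0.31 e on C4 at the transition state.

Now the height of the climb. Here, unless something else is named, barriers are counted from the reactant at its lowest located minimum and given in free energy (harmonic, 1 M), in the gas phase, at ωB97M-V/def2-TZVP//B3LYP-D3(BJ)/def2-SVP. How much does that height depend on the method? In the calculation, level after level on the same structures (the saddle point and the minima on both sides, from B3LYP-D3(BJ)/def2-SVP), the barrier in free energy (harmonic, 1 M) above the reactant at its lowest located minimum in the gas phase reads 3.4 kcal/mol at B3LYP-D3(BJ)/def2-SVP, 3.5 kcal/mol at B3LYP-D3(BJ)/6-31G(d), 5.6 kcal/mol at ωB97X-D/6-311+G(d,p), 3.8 kcal/mol at ωB97X-D/def2-SVP and 7.0 kcal/mol at ωB97M-V/def2-TZVP.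

Does a polar continuum change the picture? As computed, going from the gas phase to the SMD (solvation model based on density) continuum model of acetonitrile at B3LYP-D3(BJ)/def2-SVP, in electronic energy, moves the barrier, counted from the reactant at its lowest located minimum, by 0.3 kcal/mol: the two values count as about the same.

Where does the step end? The calculation closes it with a reaction energy of -23.5 kcal/mol between the reactant and the product, each at its lowest located minimum, in free energy (harmonic, 1 M) at ωB97M-V/def2-TZVP//B3LYP-D3(BJ)/def2-SVP in the gas phase.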